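In `C[C:5](CC1CCCC1)([CH3:1])[N+:4](=[O:9])[O-:2]>>C[C:5](CC1CCCC1)=[CH2:1].[N:4](=[O:9])[OH:2]` one bond has to be made and two have to be broken: H1-O2 forms, while H1-C1 and C5-N4 break. What do the structures say about these atoms? C5 carries N4, the methylene link to the cyclopentane ring and two methyl carbons, of which C1 is one. O2 sits on N4, and H1 starts on C1 and has to end on O2. On the product side C1-C5 rises to a double bond, and N4 departs with O2, O9 and H1. The step drawn here, read from left to right, is a five-centre loss of nitrous acid from a nitroalkane.

The structures alone leave the energies open. How high does the saddle point stand above the reactant? How much does that number change from level to level? What separates the two sides of the reaction? The saddle point and the minima on both sides were optimised at B3LYP-D3(BJ)/def2-SVP, and every other level named here is a single point on those geometries. The level is B3LYP-D3(BJ)/def2-SVP in the gas phase, the energies are given in electronic energy and a barrier is counted from the reactant at its lowest located minimum, unless something else is named.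

The height of the saddle point comes first, and the calculation gives a barrier of 42.9 kcal/mol at B3LYP-D3(BJ)/def2-SVP in the gas phase, in electronic energy, above the reactant at its lowest located minimum. A sceptic then asks what another level makes of the same structures, and a second level shows a barrier of 45.1 kcal/mol at ωB97X-D/6-311+G(d,p)//B3LYP-D3(BJ)/def2-SVP in the gas phase, in electronic energy, above the reactant at its lowest located minimum. Changing the basis set brings in a third level, with a barrier of 45.0 kcal/mol at ωB97X-D/def2-TZVP//B3LYP-D3(BJ)/def2-SVP in the gas phase, in electronic energy, above the reactant at its lowest located minimum.

A barrier leaves the two ends of the reaction unsettled. What lies between them? On the structures as optimised, the step carries a 28.7 kcal/mol reaction energy at B3LYP-D3(BJ)/def2-SVP in the gas phase, in electronic energy, between the separate, relaxed molecules of the two sides. The second level assigns it a 26.4 kcal/mol reaction energy at ωB97X-D/6-311+G(d,p)//B3LYP-D3(BJ)/def2-SVP in the gas phase, in electronic energy, between the separate, relaxed molecules of the two sides. The third level assigns it a 24.6 kcal/mol reaction energy at ωB97X-D/def2-TZVP//B3LYP-D3(BJ)/def2-SVP in the gas phase, in electronic energy, between the separate, relaxed molecules of the two sides.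

One question remains for the saddle point: what is the exact shift against the level of the geometry? In electronic energy in the gas phase, the change from B3LYP-D3(BJ)/def2-SVP to ωB97X-D/6-311+G(d,p)//B3LYP-D3(BJ)/def2-SVP raises the barrier, counted from the reactant at its lowest located minimum, by 2.2 kcal/mol. For the third level, in electronic energy in the gas phase, the change from B3LYP-D3(BJ)/def2-SVP to ωB97X-D/def2-TZVP//B3LYP-D3(BJ)/def2-SVP raises the barrier, counted from the reactant at its lowest located minimum, by 2.1 kcal/mol.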